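Let us start with what is on the board, the two drawn molecules `O=C(C(F)(F)F)[C@@H:3]1[CH2:1][C@@H:9]2[CH:8]=[CH:7][C@H:11]1[CH:6]=[CH:4]2` and `CC(C)C[C@H:3]1[CH2:1][C@@H:9]2[CH:8]=[CH:7][C@H:11]1[CH:6]=[CH:4]2`. They share one frame. C9 and C11 are the bridgeheads. One bridge between them runs through C1 and C3, and the two others each hold a double bond, between C8 and C7 and between C6 and C4. C1 is a methylene carbon bonded to C9 and C3. C3 is bonded to C1 and C11, and it carries the group that varies. In the trifluoroacetyl member a carbonyl carbon sits directly on C3, and that carbon in turn carries a trifluoromethyl group. In the isobutyl member a methylene carbon sits on C3, and it leads on to a carbon with two methyl groups. So the change stands on an atom that loses a bond.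

Now we write the step. C9-C1 and C11-C3 break, and C3-C1 rises to a double bond. The six atoms C9, C8, C7, C11, C6 and C4 leave as benzene, and the alkene that departs is `C=CC(=O)C(F)(F)F` in one member and `C=CCC(C)C` in the other.

The forecaster reasoned that the isobutyl group would stay close to a neutral reference. It reasoned that the double bond forming between C1 and C3 would conjugate with the carbonyl of the trifluoroacetyl group. The forecaster thought that the electron-poor ketone would accept electron density from that forming pi system. It argued that this polarization should stabilize the transition state. The forecaster concluded that the trifluoroacetyl member would have the lower barrier, and it guessed a definite size for the gap.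

What follows is electronic energy at ωB97M-V/def2-TZVP on geometries from B3LYP-D3(BJ)/def2-SVP in the gas phase wherever nothing else is named, with each barrier counted from the reactant at its lowest located minimum. The blind forecast that the trifluoroacetyl member would have the lower barrier holds: the barrier in electronic energy above the reactant at its lowest located minimum at ωB97M-V/def2-TZVP//B3LYP-D3(BJ)/def2-SVP in the gas phase for the trifluoroacetyl member, 26.8 kcal/mol, is lower than that for the isobutyl member, 35.2 kcal/mol. On the size of the gap, the blind forecast of 3.0 kcal/mol for the gap by which the trifluoroacetyl member would lie below the other, both barriers taken in electronic energy above the reactant at its lowest located minimum at ωB97M-V/def2-TZVP//B3LYP-D3(BJ)/def2-SVP in the gas phase, came out 5.4 kcal/mol too small. Between the two members, the barrier in electronic energy above the reactant at its lowest located minimum at ωB97M-V/def2-TZVP//B3LYP-D3(BJ)/def2-SVP in the gas phase of the isobutyl member lies 8.4 kcal/mol above that of the trifluoroacetyl member. We add a second pair of barriers to the board, where the barrier in electronic energy above the reactant at its lowest located minimum at B3LYP-D3(BJ)/def2-SVP in the gas phase for the isobutyl member, 28.3 kcal/mol, is higher than that for the trifluoroacetyl member, 18.2 kcal/mol.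

Now the two transition states. The group stands on C3. The next bond to ask about is C11-C3. We lay the two optimised structures side by side and find that C11-C3 at the transition state of the trifluoroacetyl member, 2.38 Å, is longer than that bond at the transition state of the isobutyl member, 2.13 Å. We turn to the other breaking bond, at the opposite bridgehead. In the same two structures, C9-C1 at the transition state of the trifluoroacetyl member, 1.81 Å, is shorter than that bond at the transition state of the isobutyl member, 2.06 Å.

For a scale of progress, by bond order is meant the Wiberg bond order in the IAO basis, at B3LYP-D3(BJ)/def2-SVP. Within each member, C11-C3 is further along than C9-C1 at the transition state of the trifluoroacetyl member, and C11-C3 and C9-C1 are about equally far along at the transition state of the isobutyl member. We ask next how evenly the bonds change, and here the synchronicity at the transition state of the isobutyl member, 0.96, is larger than that at the transition state of the trifluoroacetyl member, 0.65. Taking both breaking bonds at once, the mean share of their change in bond order that the two breaking bonds have made at the transition state of the trifluoroacetyl member, 49%, and that at the transition state of the isobutyl member, 49%, are about the same. For the place of the saddle point along the path, the transition state is central in both members. Where the step ends, the reaction energy in electronic energy between the separate, relaxed molecules of the two sides at ωB97M-V/def2-TZVP//B3LYP-D3(BJ)/def2-SVP in the gas phase for the isobutyl member, -1.9 kcal/mol, is lower than that for the trifluoroacetyl member, -0.7 kcal/mol.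

Which distance at the transition state goes with the barrier in this pair?

In this pair the lower barrier in electronic energy above the reactant at its lowest located minimum at ωB97M-V/def2-TZVP//B3LYP-D3(BJ)/def2-SVP in the gas phase goes with the shorter C9-C1 distance at the transition state.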